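The question is what the step `c1cccc(c1)NC(N/N=C/c1c(O)[c:7]c(c(c1)O)OC[CH:4]=[CH2:2])=S>>O1c2[c:7]([C@@H:4]([CH2:2])C1)c(O)c(/C=N/NC(=S)Nc1ccccc1)cc2O` requires in bond changes, how high its barrier is and where it comes out in energy.

As drawn, C7 is a ring carbon of the aromatic ring that bears no hydrogen and carries an open valence. One ring neighbour of C7 bears a hydroxyl group, and the other bears the oxygen of the allyl ether. That oxygen is joined to a methylene group, the methylene group is joined to C4, and C4 has a double bond to the terminal carbon C2. The remaining ring positions carry a second hydroxyl group, one hydrogen and the long side chain with the phenyl ring.

One bond forms, C4-C7, and no bond breaks as drawn. C2-C4 becomes a single bond, and C2 carries the open valence in the product. The product holds a new five-membered ring. As drawn, the step is a closure of a five-membered ring by an aryl radical at an allyl group.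

How close are C4 and C7 at the saddle point, and what length does C2-C4 have there? The computed saddle point shows C4-C7 measuring 2.34 Å at the saddle point, beside C2-C4 measuring 1.34 Å at the saddle. What are these bonds on either side of it? The reactant has C2-C4 measuring 1.32 Å at the path's start. The product has a C2-C4 distance of 1.48 Å at the product end, beside C4-C7 at 1.52 Å at the end of the path.

Now the energies. OrbMol v2 (a neural network potential) produced both energies and geometries. For this step, values are gas-phase electronic energy, measured from the path's first minimum. The computation gives a barrier that comes to 2.6 kcal/mol. For the ring closure as a whole, the computed result is a reaction energy of -35.1 kcal/mol between the minima at either end. The path started from one starting conformer. The potential imitates ωB97M-V in def2-TZVPD.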